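Put yourself in the forecaster's seat. What could it see? It had the structures, the bonds that change, the level, the medium and the question asked. What could it not see? Any number from the calculation. Here is the step as drawn: `C[S:5]CCc1cccnc1.C[C:1](=[O:6])[O:3][OH:7]>>C[S@:5](CCc1cccnc1)=[O:7].C[C:1]([OH:6])=[O:3]`. The step drawn here, read from left to right, is an oxidation of a sulfide or thiophene at sulfur by a peracid. The barrier is computed for the neutral sulfide and the neutral peracid in the gas phase, so it gives no rate, and this step alone does not show how a sulfide compares with its sulfoxide.

Read the drawing with me. Partner A is `C[S:5]CCc1cccnc1`, which bears S5, and partner B is `C[C:1](=[O:6])[O:3][OH:7]`, which bears C1, O3, H7, O6 and O7. S5 carries a methyl group and a two-carbon chain that ends on a pyridine ring. In partner B, O7 is bonded to O3 and to H7, and O6 is the carbonyl oxygen on C1. Two bonds form, S5-O7 and H7-O6, and two break, O7-H7 and O7-O3.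

What would you make of that with no computer at hand? The forecaster reasoned that S5 would use its lone pair to attack O7 as a nucleophile. It expected O7-O3 to break and H7 to swing over to O6 in one concerted motion. The forecaster reasoned that trading a very weak peroxide bond for a very strong sulfur-oxygen bond would make the step strongly exothermic. It expected such a step to pass through an early transition state. The alkyl groups on sulfur should make it a good nucleophile, and the pyridine ring should reach it only weakly through the two saturated carbons. The forecaster inferred a figure for the barrier from all this. It expected S5-O7 to be only partly formed at the transition state. The forecaster reasoned that the proton shift would trail the heavy atoms, so H7 should still sit on O7 with that bond only slightly stretched.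

Now you turn to the calculation. The level is ωB97M-V/def2-TZVP//B3LYP-D3(BJ)/def2-SVP in the gas phase, the energies are given in electronic energy with zero-point energy and a barrier is counted from the separated molecules, unless something else is named. Take the two sides of the step: the calculation finds a -44.6 kcal/mol reaction energy at ωB97M-V/def2-TZVP//B3LYP-D3(BJ)/def2-SVP in the gas phase, in electronic energy with zero-point energy, between the separate, relaxed molecules of the two sides. And how high is the climb between them? It comes out as a 13.3 kcal/mol barrier at ωB97M-V/def2-TZVP//B3LYP-D3(BJ)/def2-SVP in the gas phase, in electronic energy with zero-point energy, above the separated molecules. The blind forecast of 11.5 kcal/mol for the barrier in electronic energy with zero-point energy above the separated molecules at ωB97M-V/def2-TZVP//B3LYP-D3(BJ)/def2-SVP in the gas phase was 1.8 kcal/mol too low, which counts as a hit.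

Next, the geometry of the saddle point. The sulfur and the oxygen it attacks stand apart, with S5-O7 measuring 2.09 Å at the transition state. The forecast of 2.05 Å for S5-O7 was 0.04 Å too short, which counts as a hit.

And the hydrogen? You start from O7-H7 measuring 0.99 Å at the reactant end of the path, and the optimised saddle point has O7-H7 measuring 1.01 Å at the transition state. The forecast of 1.02 Å for O7-H7 was 0.01 Å too long, which counts as a hit. H7-O6 at the transition state, 1.63 Å, is longer than O7-H7, 1.01 Å. The peroxide link goes from O7-O3 measuring 1.43 Å at the reactant end of the path to O7-O3 measuring 1.86 Å at the transition state.

What does it cost to bring the partners into this shape? The electronic distortion energy of partner A at B3LYP-D3(BJ)/def2-SVP in the gas phase, 2.5 kcal/mol, is smaller than that of partner B, 29.4 kcal/mol. Against that cost stands an electronic interaction energy of -30.7 kcal/mol between the two distorted partners at the transition state at B3LYP-D3(BJ)/def2-SVP in the gas phase.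

Where has the charge gone? For this and for the bonds you need one convention: the bond orders are of Wiberg's kind, in the IAO basis and the charges are IAO charges, at B3LYP-D3(BJ)/def2-SVP. Partner A has given up 0.49 e of charge at the transition state, and partner B has taken up 0.49 e of charge at the transition state. The sulfur atom starts with a charge of 0.08 e on S5 at the reactant end of the path and arrives at a charge of 0.45 e on S5 at the transition state.

What about the sequence? Along the path the bonds change in one stage, and along the path S5-O7 changes before O7-H7.

So how far has each bond come? S5-O7 has covered 42% of the way to its product bond order at the transition state, and O7-O3 has covered 52% of the way to its product bond order. For the hydrogen, H7-O6 has covered 15% of the way to its product bond order, and O7-H7 has covered 10% of the way to its product bond order. The four forming and breaking bonds have made 30% of their change in bond order on average. The blind forecast that the transition state would be early holds: the transition state is early.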